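`C[n:4]1[n:3][n:5][c:2](-c2ccc(Cl)o2)[n:7]1`

Let us look at the ring as drawn. N4 carries a methyl group, and C2 carries a furan ring with a chlorine on it. N7 lies between these two substituted atoms, while N3 and N5 carry nothing at all. The ring is five-membered, with four nitrogens and one carbon. On the board we write the step as `C[n:4]1[n:3][n:5][c:2](-c2ccc(Cl)o2)[n:7]1>>C[N-:4][N+:7]#[C:2]c1ccc(Cl)o1.[N:3]#[N:5]`. As drawn, from left to right, this step is a loss of dinitrogen from a 2,5-disubstituted tetrazole to a nitrile imine. As drawn, two bonds break, C2-N5 and N4-N3, and the atoms N3 and N5 leave as dinitrogen.

What should we make of this from the structures alone? The forecaster reasoned that the barrier would be set by the ring stabilisation and ring bonding given up before dinitrogen is formed. The forecaster judged the ring to be thermally robust, and it reasoned that the loss of dinitrogen would demand strong heating. The furan group on C2 was expected to spread charge away from the carbon end of the dipole and ease the climb. For the products, the forecaster reasoned that dinitrogen would be exceptionally stable, but it thought the high-energy nitrile imine and the destroyed ring would weigh heavier. The forecaster concluded that the products should lie above the tetrazole.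

Now we need a convention for the energies: unless something else is named, an energy here is an electronic energy at ωB97M-V/def2-TZVP on geometries from B3LYP-D3(BJ)/def2-SVP in the gas phase, and a barrier is counted from the reactant at its lowest located minimum. For the climb out of the tetrazole, the calculation gives a barrier in electronic energy above the reactant at its lowest located minimum at ωB97M-V/def2-TZVP//B3LYP-D3(BJ)/def2-SVP in the gas phase that comes to 51.4 kcal/mol. The blind forecast of 42.0 kcal/mol for the barrier in electronic energy above the reactant at its lowest located minimum at ωB97M-V/def2-TZVP//B3LYP-D3(BJ)/def2-SVP in the gas phase was 9.4 kcal/mol too low.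

Let us walk through the kinds of energy, beginning from that bare number. The next rung is a barrier in electronic energy with zero-point energy above the reactant at its lowest located minimum at ωB97M-V/def2-TZVP//B3LYP-D3(BJ)/def2-SVP in the gas phase that comes to 47.6 kcal/mol. Then comes a barrier in enthalpy above the reactant at its lowest located minimum at ωB97M-V/def2-TZVP//B3LYP-D3(BJ)/def2-SVP in the gas phase that comes to 48.3 kcal/mol. The free energy of activation is the free-energy gap between the saddle point and the starting minimum, the quantity that enters the rate constant in transition state theory. For this step we write a barrier in free energy (harmonic, 1 atm) above the reactant at its lowest located minimum at ωB97M-V/def2-TZVP//B3LYP-D3(BJ)/def2-SVP in the gas phase that comes to 46.6 kcal/mol. The treatment of the low modes brings us to a barrier in free energy (low modes after Grimme, 1 atm) above the reactant at its lowest located minimum at ωB97M-V/def2-TZVP//B3LYP-D3(BJ)/def2-SVP in the gas phase that comes to 46.9 kcal/mol. The standard state is the last entry in this column, and there we have a barrier in free energy (harmonic, 1 M) above the reactant at its lowest located minimum at ωB97M-V/def2-TZVP//B3LYP-D3(BJ)/def2-SVP in the gas phase that comes to 46.6 kcal/mol. Beside it we put a barrier in free energy (low modes after Grimme, 1 M) above the reactant at its lowest located minimum at ωB97M-V/def2-TZVP//B3LYP-D3(BJ)/def2-SVP in the gas phase that comes to 46.9 kcal/mol.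

Now we keep the geometries and vary the method: the barrier in electronic energy above the reactant at its lowest located minimum in the gas phase, always with the saddle point and the minima on both sides as optimised at B3LYP-D3(BJ)/def2-SVP, comes to 43.7 kcal/mol at B3LYP-D3(BJ)/def2-SVP, 42.2 kcal/mol at B3LYP/6-31G(d), 42.0 kcal/mol at B3LYP-D3(BJ)/6-31G(d), 51.7 kcal/mol at ωB97X-D/def2-TZVP and 51.4 kcal/mol at ωB97M-V/def2-TZVP. Let us take the geometry's own level as our reference. In electronic energy in the gas phase, the change from B3LYP-D3(BJ)/def2-SVP to B3LYP/6-31G(d)//B3LYP-D3(BJ)/def2-SVP lowers the barrier, counted from the reactant at its lowest located minimum, by 1.5 kcal/mol. Likewise, in electronic energy in the gas phase, the change from B3LYP-D3(BJ)/def2-SVP to B3LYP-D3(BJ)/6-31G(d)//B3LYP-D3(BJ)/def2-SVP lowers the barrier, counted from the reactant at its lowest located minimum, by 1.7 kcal/mol. On the other side, in electronic energy in the gas phase, the change from B3LYP-D3(BJ)/def2-SVP to ωB97X-D/def2-TZVP//B3LYP-D3(BJ)/def2-SVP raises the barrier, counted from the reactant at its lowest located minimum, by 8.0 kcal/mol.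

Last, we surround the molecule with a continuum. Going from the gas phase to a conductor-like polarizable continuum model of toluene at B3LYP-D3(BJ)/def2-SVP, in electronic energy, raises the barrier, counted from the reactant at its lowest located minimum, by 1.9 kcal/mol. Next, going from the gas phase to the SMD (solvation model based on density) continuum model of toluene at B3LYP-D3(BJ)/def2-SVP, in electronic energy, raises the barrier, counted from the reactant at its lowest located minimum, by 2.7 kcal/mol. Then, going from the gas phase to a conductor-like polarizable continuum model of acetonitrile at B3LYP-D3(BJ)/def2-SVP, in electronic energy, raises the barrier, counted from the reactant at its lowest located minimum, by 3.4 kcal/mol. Finally, going from the gas phase to the SMD (solvation model based on density) continuum model of acetonitrile at B3LYP-D3(BJ)/def2-SVP, in electronic energy, raises the barrier, counted from the reactant at its lowest located minimum, by 4.5 kcal/mol.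

Where does the step lead? We note a reaction energy of 21.2 kcal/mol in electronic energy between the minima at the two ends of the path at B3LYP-D3(BJ)/def2-SVP in the gas phase. We also write a reaction energy of 23.5 kcal/mol in electronic energy between the minima at the two ends of the path at ωB97M-V/def2-TZVP//B3LYP-D3(BJ)/def2-SVP in the gas phase. The board ends with a reaction energy of 24.9 kcal/mol in electronic energy between the separate, relaxed molecules of the two sides at ωB97M-V/def2-TZVP//B3LYP-D3(BJ)/def2-SVP in the gas phase. The blind forecast of 17.0 kcal/mol for the reaction energy in electronic energy between the separate, relaxed molecules of the two sides at ωB97M-V/def2-TZVP//B3LYP-D3(BJ)/def2-SVP in the gas phase was 7.9 kcal/mol too low.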